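`c1(S(N)(=O)=O)ccc(cc1)Nc1nc(c([CH:3]=[O:9])cn1)O[C@H](C)CC.c1c(c(N2[C:5]N3C(=N2)CCC3)c(C)cc1C)C.CO`

Here is the step, and the two bonds to watch are C3-C5 and C3-O9: `c1(S(N)(=O)=O)ccc(cc1)Nc1nc(c([CH:3]=[O:9])cn1)O[C@H](C)CC.c1c(c(N2[C:5]N3C(=N2)CCC3)c(C)cc1C)C.CO>>c1c(cc(C)c(c1C)-[n+]1[c:5](n2CCCc2n1)[C@@H:3]([O-:9])c1c(O[C@H](C)CC)nc(Nc2ccc(cc2)S(=O)(N)=O)nc1)C.CO`. As drawn, the step is an addition of an N-heterocyclic carbene to an aldehyde, with methanol beside the oxygen. C3-C5 is the new bond, and it joins the aldehyde carbon C3 of the substrate to the carbene carbon C5 of the mesityltriazolylidene. C3-O9 drops to a single bond, and in the product O9 carries a formal negative charge.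

What sits around these atoms? C3 bears one hydrogen and stands on a pyrimidine ring, right next to the ring carbon that holds the sec-butoxy group. C5 stands between two nitrogens, and one of them carries the mesityl group. In the product, that nitrogen bears the formal positive charge. The methanol appears unchanged on both sides of the arrow.

Now you have the questions to put to the transition state. How close do C3 and C5 come there? The optimised structure has C3-C5 at 2.05 Å in the transition structure. Beside it stands a C3-C5 distance of 1.54 Å in the path's last minimum.

What about the bonding itself? Here, GFN2-xTB yielded the Wiberg bond orders. So how do the new bond and the carbon-oxygen bond look in those terms? You find C3-C5 with a bond order of 0.39 in the transition state, and C3-O9 with a bond order of 1.54.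

That leaves the energies. For these, gas-phase free energy (low modes after Grimme, 298 K, 1 atm) is meant, counted from the starting minimum; at the start of the path the molecules form a single complex. The energies and coordinates rest on a neural network potential, OrbMol v2. The potential was fitted to ωB97M-V with def2-TZVPD. Every electronic energy carries a correction from a small network trained on related steps at the potential's target DFT level. How high is the climb to the transition state? The computation returns an activation barrier of 6.8 kcal/mol. And where does the step come out? For the whole step you have an energy of reaction of -2.8 kcal/mol from one end of the path to the other, the products lying together as one complex. The barrier starts from one conformer and arrangement of the partners, and a lower one is not ruled out. Not drawn is a hydrogen bond at all three points, from a hydroxyl hydrogen of the methanol to O9. The thermal terms were taken from the potential without the correction.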